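Notes to self on `COC(OC)/[CH:1]=[CH:4]/[O:3][CH2:6][CH:5]=[CH2:2]>>COC(OC)[C@@H:1]([CH2:2][CH:5]=[CH2:6])[CH:4]=[O:3]`. Reading the reactant `COC(OC)/[CH:1]=[CH:4]/[O:3][CH2:6][CH:5]=[CH2:2]` as drawn: C1 carries a carbon with two methoxy groups, C4 is bonded to the ether oxygen O3, and O3 is bonded to the methylene C6 of an allyl group whose other end is C2. Nothing else sits on the allyl carbons. In the product `COC(OC)[C@@H:1]([CH2:2][CH:5]=[CH2:6])[CH:4]=[O:3]` C1 is a stereocentre bearing the aldehyde carbon C4. To get there, C1-C2 forms and O3-C6 breaks. C4-O3 rises to a double bond, and so does C6-C5. C1-C4 drops to a single bond, likewise C5-C2. The reacting atoms form a ring of six atoms at the transition state, in a chair shape.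

What would one expect without numbers? The forecaster reasoned that the saturated group on C1 would hardly conjugate with the vinyl ether. It thought that the pull of the two oxygens might help the transition state somewhat, while the size of the group should cost something. The forecaster judged that these effects would roughly cancel, so the barrier should lie close to that of an unsubstituted parent or a touch under it. For the reaction energy the forecaster argued that the new carbonyl should make the step clearly energy-releasing, and that the unconjugated aldehyde would add nothing special to the usual value.

Convention for everything below: the level is ωB97M-V/def2-TZVP//B3LYP-D3(BJ)/def2-SVP in the gas phase and the energies are given in electronic energy, unless something else is named; a barrier is counted from the reactant at its lowest located minimum. With that zero, the saddle point has a barrier in electronic energy above the reactant at its lowest located minimum at ωB97M-V/def2-TZVP//B3LYP-D3(BJ)/def2-SVP in the gas phase that comes to 31.7 kcal/mol. The blind forecast of 28.0 kcal/mol for the barrier in electronic energy above the reactant at its lowest located minimum at ωB97M-V/def2-TZVP//B3LYP-D3(BJ)/def2-SVP in the gas phase came out 3.7 kcal/mol too low. Across the step the calculation gives a reaction energy of -17.7 kcal/mol in electronic energy between the separate, relaxed molecules of the two sides at ωB97M-V/def2-TZVP//B3LYP-D3(BJ)/def2-SVP in the gas phase. On the energy balance, the blind forecast of -17.0 kcal/mol for the reaction energy in electronic energy between the separate, relaxed molecules of the two sides at ωB97M-V/def2-TZVP//B3LYP-D3(BJ)/def2-SVP in the gas phase came out 0.7 kcal/mol too high, which counts as a hit.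

Now the other ways of quoting the same saddle point. Change the starting point and one gets a barrier in electronic energy above the minimum at the reactant end of the path at ωB97M-V/def2-TZVP//B3LYP-D3(BJ)/def2-SVP in the gas phase that comes to 31.1 kcal/mol. Next the levels: keeping the structures of the saddle point and of the minima on both sides as B3LYP-D3(BJ)/def2-SVP gave them, the barrier in electronic energy above the reactant at its lowest located minimum in the gas phase is 26.2 kcal/mol at B3LYP-D3(BJ)/def2-SVP, 32.4 kcal/mol at M06-2X/def2-TZVP, 32.6 kcal/mol at ωB97X-D/def2-SVP, 32.3 kcal/mol at ωB97X-D/def2-TZVP and 31.7 kcal/mol at ωB97M-V/def2-TZVP. As shifts against the geometry's own level, going from B3LYP-D3(BJ)/def2-SVP to M06-2X/def2-TZVP//B3LYP-D3(BJ)/def2-SVP, in electronic energy in the gas phase, raises the barrier, counted from the reactant at its lowest located minimum, by 6.1 kcal/mol, and going from B3LYP-D3(BJ)/def2-SVP to ωB97X-D/def2-TZVP//B3LYP-D3(BJ)/def2-SVP, in electronic energy in the gas phase, raises the barrier, counted from the reactant at its lowest located minimum, by 6.0 kcal/mol. Solvent models come at the end. For acetonitrile, going from the gas phase to the SMD (solvation model based on density) continuum model of acetonitrile at B3LYP-D3(BJ)/def2-SVP, in electronic energy, moves the barrier, counted from the reactant at its lowest located minimum, by 0.0 kcal/mol, which counts as about the same. For toluene, going from the gas phase to the SMD (solvation model based on density) continuum model of toluene at B3LYP-D3(BJ)/def2-SVP, in electronic energy, moves the barrier, counted from the reactant at its lowest located minimum, by 0.3 kcal/mol, which counts as about the same.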